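In `C[C:6]1=[CH:9][C:5]1(C)[C:1](C)(N)[NH2:4]>>[H]/[N:4]=[C:1](/C)N.C[C:6]1=[C:5](C)[CH2:9]1`, C1 bears a methyl group and two amino groups, one of them built on N4, which holds H4; C5 and C6 each bear a methyl group, and C9 bears one hydrogen. A carbon-hydrogen bond forms, a carbon-carbon bond breaks, a hydrogen-nitrogen bond breaks, a carbon-carbon single bond becomes a double bond, a carbon-nitrogen single bond becomes a double bond and a carbon-carbon double bond becomes a single bond: this step and the other members of its class, steps that start from one molecule, taken from two public data sets and computed anew, share this pattern of bonds. For the class it counts which bonds change and which of them share an atom, nothing else in the molecule; no member has more than 10 non-hydrogen atoms. The reactant `C[C:6]1=[CH:9][C:5]1(C)[C:1](C)(N)[NH2:4]` is a three-membered carbon ring with a double bond between C6 and C9 and one saturated ring atom, C5. The side chain is joined to the ring at C5 by the bond C5-C1. C5 has four carbon neighbours: C6, C9, C1 and its methyl carbon. N4 and C9 share no bond in the reactant; the chain that links them runs through C1 and C5. In the step, H4-N4 breaks and C9-H4 forms. C5-C1 breaks, and the one molecule becomes two. C1-N4 rises to a double bond, C6-C5 rises to a double bond, and C9-C6 drops to a single bond. One product, `[H]/[N:4]=[C:1](/C)N`, is an amidine, with C1 doubly bonded to N4, which now bears one hydrogen. The other, `C[C:6]1=[C:5](C)[CH2:9]1`, has its ring double bond between C5 and C6, and C9 is now a methylene carbon that bears the former H4. The two barriers told here count from the minimum at the reactant end of the path; in this class one molecule passes through the saddle point; all at B3LYP-D3(BJ)/def2-SVP in the gas phase, the geometries and harmonic frequencies too. At absolute zero the vibrations still hold energy, the zero-point energy; its change up to the saddle point corrects the electronic barrier. With zero-point energy the barrier of this step reads 41.2 kcal/mol, in electronic energy 45.5 kcal/mol: they differ by the correction, -4.3 kcal/mol. In the 44 steps counted for this class the median correction is -4.6 kcal/mol, four in five from -5.4 kcal/mol to -3.5 kcal/mol; this step's correction lies inside that range. On a further step of the class take 4.6 kcal/mol off the electronic barrier and keep a margin of 1.1 kcal/mol: that held in at least four of five counted steps. Checked on this step itself: 40.9 kcal/mol from the rule, 41.2 kcal/mol from the calculation, a distance of 0.3 kcal/mol, inside the margin. B3LYP-D3(BJ)/def2-SVP puts this step's electronic barrier too low: on the same geometries ωB97M-V/def2-TZVP gives 53.6 kcal/mol.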